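Look with me at the molecule on the left of this step, `CC(=O)[C:1]1=[CH:7][C@H:8](C)[C:5](=O)[O:3][CH2:9]1`. The ring has six atoms. An acetyl group sits on C1, and C1 carries the ring double bond to C7. Next along the ring comes C8, which bears a methyl group and one hydrogen. C8 is joined to C5, the carbonyl carbon of the ester group. C5 is bonded to the ring oxygen O3, and O3 is bonded to the methylene carbon C9, which closes the ring back to C1. Now the whole step as drawn: `CC(=O)[C:1]1=[CH:7][C@H:8](C)[C:5](=O)[O:3][CH2:9]1>>CC(=O)[C:1](/[CH:7]=[CH:8]\C)=[CH2:9].O=[C:5]=[O:3]`. The step drawn here, read from left to right, is a retro-hetero-Diels-Alder loss of carbon dioxide from a 3,6-dihydro-2-pyranone to a diene.

What sits on the right? You find the diene `[CH2:9]=[C:1](/[CH:7]=[CH:8]\C)C(C)=O`, which keeps the acetyl group on C1 and the methyl group on C8, and you find `O=[C:5]=[O:3]`, made from C5, O3 and the carbonyl oxygen. Which bonds have to change for that? C8-C5 breaks. C9-O3 breaks. C8-C7 rises to a double bond. C1-C9 rises to a double bond. O3-C5 rises to a double bond. C7-C1 drops to a single bond.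

What would you expect from these structures alone? The forecaster reasoned that a single pericyclic transition state would take the ring apart, with one stage and one barrier. It judged the carbon-oxygen bond to be the weaker and more polar of the two breaking bonds. The ring oxygen should begin to draw electron density toward the forming carbon dioxide unit. The forecaster mistakenly supposed that the acetyl group, by accepting electron density, would ease the charge building at C1 and C9 (the oxygen's pull would leave C9 positive, and an acceptor does not ease a positive charge), and concluded that C9-O3 should change before C8-C5. The forecaster expected C8-C5 to catch up later, with both bonds substantially broken in the same transition state. The forecaster reasoned that the barrier would be the price of stretching two ring bonds before the new double bonds could compensate. The acetyl conjugation and the methyl group on C8 should lower that price somewhat. The forecaster expected the transition state around the middle of the path.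

Now let us walk the path, and for that you need two conventions. Unless something else is named, an energy here is an electronic energy at B3LYP-D3(BJ)/def2-SVP in the gas phase, and a barrier is counted from the minimum at the reactant end of the path. Bond orders are Wiberg bond orders in the IAO basis and charges are IAO charges.

Keep your eye on the two ring bonds that break. Here they are on the way up: at 5% of the stretch of the path in which the bonds change the electronic energy at B3LYP-D3(BJ)/def2-SVP in the gas phase is 17.1 kcal/mol above the minimum at the reactant end of the path, with C8-C5 at 1.54 Å (bond order 0.91), C9-O3 at 1.64 Å (0.83).

Where does the top of the climb lie? The transition state comes at 50% of the stretch of the path in which the bonds change. The blind forecast that the transition state would be central holds: judged by how far the bond changes have come, the transition state is central.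

How high is that top? The calculation gives a 43.5 kcal/mol barrier in electronic energy above the minimum at the reactant end of the path at B3LYP-D3(BJ)/def2-SVP in the gas phase. Beside it stands a 49.4 kcal/mol barrier in electronic energy above the minimum at the reactant end of the path at ωB97M-V/def2-TZVP//B3LYP-D3(BJ)/def2-SVP in the gas phase. On the height of the climb, the blind forecast of 35.0 kcal/mol for the barrier in electronic energy above the minimum at the reactant end of the path at B3LYP-D3(BJ)/def2-SVP in the gas phase was 8.5 kcal/mol too low.

Do the two ring bonds change together or one after the other? Begin at the saddle point itself. At the transition state, C9-O3 is further along than C8-C5. Now take each bond over the whole stretch. C9-O3 is half changed at 40% of the stretch of the path in which the bonds change. C8-C5 is half changed at 55% of that stretch. The blind forecast that the path would run in one stage holds: along the path the bonds change in one stage. Turning to the sequence of the two ring bonds, the forecast that C9-O3 would change before C8-C5 along the path has the numbers leaning its way: they put C9-O3 ahead, though not by enough on every measure for a firm call.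

Past the saddle point, what has become of the two ring bonds? Look at them once more: at 97% of the stretch of the path in which the bonds change the electronic energy at B3LYP-D3(BJ)/def2-SVP in the gas phase is 20.8 kcal/mol above the minimum at the reactant end of the path, with C8-C5 at 2.39 Å (bond order 0.08), C9-O3 at 2.40 Å (0.03). At 97% of that stretch the path is not yet at its end: the energy there lies 22.0 kcal/mol above the minimum at the product end of the path. The whole step has a reaction energy in electronic energy between the minima at the two ends of the path at B3LYP-D3(BJ)/def2-SVP in the gas phase that comes to -1.2 kcal/mol.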